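Read the groups off the drawing: `C[CH:1]=[N+:6]=[N-:4].C/[N:7]=[CH:9]/CC(F)F>>C[C@@H:1]1[N:6]=[N:4][N:7](C)[C@@H:9]1CC(F)F`. C1 carries a methyl group and one hydrogen, and it is doubly bonded to N6. N6 bears a formal positive charge and is doubly bonded to N4, the terminal nitrogen, which bears a formal negative charge. So C1, N6 and N4 form a chain of three atoms. In the other molecule, N7 carries a methyl group and is doubly bonded to C9, and C9 carries one hydrogen and a difluoroethyl group.

In the product C1 is bonded to C9 and N4 to N7, so a ring of five atoms closes: C1, N6, N4, N7 and C9. Two new bonds, C1-C9 and N4-N7, have to form. C1-N6 drops to a single bond, and C9-N7 drops to a single bond. N6 and N4 are drawn doubly bonded in the ring. The methyl group stays on C1, the difluoroethyl group stays on C9, and N7 keeps its methyl group. The ring carbons C1 and C9 each carry one hydrogen and one carbon group, and the drawing gives each a defined stereochemistry.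

The step drawn here, read from left to right, is a 1,3-dipolar cycloaddition of a diazo compound to an imine.

The path can now be followed from the reactant end. Throughout, energies are given in electronic energy at B3LYP-D3(BJ)/def2-SVP in the gas phase, unless something else is named, and a barrier is counted from the complex of the two partners. Likewise, bond orders are Wiberg bond orders in the IAO basis.

The pairs to watch along the path are C1 with C9 and N4 with N7. At 4% of the stretch of the path in which the bonds change the electronic energy at B3LYP-D3(BJ)/def2-SVP in the gas phase is 7.9 kcal/mol above the complex of the two partners, with C1-C9 at 2.56 Å (bond order 0.09), N4-N7 at 2.59 Å (0.05).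

Where does the transition state lie? The transition state comes at 38% of the stretch of the path in which the bonds change.

How high does it stand? The calculation finds a barrier in electronic energy above the complex of the two partners at B3LYP-D3(BJ)/def2-SVP in the gas phase that comes to 18.5 kcal/mol. Beside it stands a barrier in electronic energy above the complex of the two partners at ωB97M-V/def2-TZVP//B3LYP-D3(BJ)/def2-SVP in the gas phase that comes to 20.2 kcal/mol.

How far have the bond changes come at this saddle point? Judged by how far the bond changes have come at the transition state, 37% on average (under 40% early, over 60% late), the transition state is early; the per cent of the stretch says where it lies on the way, which is another measure. Along the path the bonds change in one stage.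

Back to the atoms C1, C9, N4 and N7. At 50% of the stretch of the path in which the bonds change the electronic energy at B3LYP-D3(BJ)/def2-SVP in the gas phase is 15.1 kcal/mol above the complex of the two partners, with C1-C9 at 1.88 Å (bond order 0.69), N4-N7 at 2.13 Å (0.46). At 50% of that stretch the path is not yet at its end: the energy there lies 34.2 kcal/mol above the minimum at the product end of the path. The step has a reaction energy in electronic energy between the minima at the two ends of the path at B3LYP-D3(BJ)/def2-SVP in the gas phase that comes to -19.1 kcal/mol.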